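The path starts at its reactant end with two intact molecules, and the whole step is drawn as `ClC[C:2](CCl)=[O+:5][O-:7].COC(C[OH:6])OC>>COC(C[O:6][C:2](CCl)(CCl)[O:5][OH:7])OC`. The step drawn here, read from left to right, is an addition of the O-H bond of a single water or alcohol molecule across a carbonyl oxide, computed in the gas phase. In the carbonyl oxide `[O-:7][O+:5]=[C:2](CCl)CCl`, C2 carries two chloromethyl groups and a double bond to O5. O5 bears a formal positive charge and is joined by a single bond to the terminal O7, which bears a formal negative charge. The alcohol `COC(C[OH:6])OC` has its hydroxyl group at a methylene carbon, with O6 bonded to H6; the neighbouring carbon carries two methoxy groups and one hydrogen.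

Reading the two sides of the arrow against each other gives the bond changes. Two bonds form, C2-O6 and O7-H6, and one breaks, O6-H6. C2-O5 drops to a single bond, and the formal charges on O5 and O7 are gone in the product `COC(C[O:6][C:2](CCl)(CCl)[O:5][OH:7])OC`. There C2 has four single bonds, to O6, to O5 and to the two chloromethyl carbons, and the chain from C2 through O5 and O7 ends in H6. H6 therefore passes from O6 to O7, in the same step in which O6 becomes bonded to C2.

Here by bond order is meant the Wiberg bond order in the IAO basis, by charge the IAO charge. Open at this stage are the place of the transition state on the path, its height and the progress of the bond changes there. From here on, energies are given in electronic energy at B3LYP-D3(BJ)/def2-SVP in the gas phase and a barrier is counted from the complex of the two partners, unless something else is named.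

Where does the transition state lie? The transition state is reached at 47% of the stretch of the path in which the bonds change. At that saddle point the bonds to look at are C2-O6, O7-H6 and O6-H6: once 47% of the stretch of the path in which the bonds change lies behind, the electronic energy at B3LYP-D3(BJ)/def2-SVP in the gas phase has come to 8.3 kcal/mol above the complex of the two partners; C2-O6 measures 2.02 Å (bond order 0.32), O7-H6 measures 1.41 Å (0.31), O6-H6 measures 1.10 Å (0.57). How high is the barrier? The calculation finds an 8.3 kcal/mol barrier in electronic energy above the complex of the two partners at B3LYP-D3(BJ)/def2-SVP in the gas phase, set beside an 8.1 kcal/mol barrier in electronic energy above the complex of the two partners at ωB97M-V/def2-TZVP//B3LYP-D3(BJ)/def2-SVP in the gas phase. How far have the bond changes come at the transition state? Judged by how far the bond changes have come at the transition state, 32% on average (under 40% early, over 60% late), the transition state is early; the per cent of the stretch says where it lies on the way, which is another measure. The path runs in one stage.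

The same three bonds, C2-O6, O7-H6 and O6-H6, are the ones to read again: once 97% of the stretch of the path in which the bonds change lies behind, the electronic energy at B3LYP-D3(BJ)/def2-SVP in the gas phase has come to 19.0 kcal/mol below the complex of the two partners; C2-O6 measures 1.55 Å (bond order 0.85), O7-H6 measures 0.98 Å (0.78), O6-H6 measures 1.79 Å (0.08). The point at 97% of that stretch is not the path's end: its energy stands 17.8 kcal/mol above the minimum at the product end of the path. The step has a reaction energy that comes to -36.8 kcal/mol in electronic energy between the minima at the two ends of the path at B3LYP-D3(BJ)/def2-SVP in the gas phase.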